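Which groups sit at the reacting atoms can be read off the reaction as drawn: `C/C(c1cccnc1)=[C:8]1\[CH2:3][C:4](=O)[O:5]1>>CC(c1cccnc1)=[C:8]=[CH2:3].O=[C:4]=[O:5]`. The step drawn here, read from left to right, is a loss of carbon dioxide from a 4-alkylidene beta-lactone to an allene.

What is the reactant built on? It holds a four-membered ring of three carbons and one oxygen. C8 is the ring carbon bound to O5 and C3, and a double bond outside the ring joins it to a carbon bearing a methyl group and a pyridine ring, attached through the carbon meta to the nitrogen. C3 is a methylene group between C8 and C4. C4 is the carbonyl carbon of the lactone, bound to C3 and O5 and double-bonded to an oxygen outside the ring.

Which bonds break? Two ring bonds break, C3-C4 and O5-C8, and they share no atom.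

What do the remaining atoms become? C3-C8 rises to a double bond, which places C8 between two double bonds in the allene, with C3 as its methylene end. O5 leaves C8 and stays on C4. C4-O5 rises to a double bond, and C4 with its two oxygens is the carbon dioxide.

The geometries are those optimised in the gas phase, and a solvent model enters by single-point energies on them; the level is B3LYP-D3(BJ)/def2-SVP throughout, and the kind of energy is electronic; barriers are heights above the reactant at its lowest located minimum. For this step a barrier of 48.7 kcal/mol in the gas phase stands beside one of 47.2 kcal/mol in a conductor-like polarizable continuum model of toluene; the shift with the change of medium is -1.5 kcal/mol. Among the steps counted for the class, 60 in all, a median shift of -1.1 kcal/mol is found, and a span of -1.9 kcal/mol to -0.2 kcal/mol for eight of ten; this step is one of the counted; it lies within that span. If a further step of this class is in question, the estimate of the barrier in the conductor-like model of toluene is the value in the gas phase less 1.1 kcal/mol, in most cases within 0.9 kcal/mol, the span's greatest distance from the median; the margin is on the shift alone, not on how true the continuum model is; at 0.9 kcal/mol the margin is over half of the median's 1.1 kcal/mol: the rule says which way the barrier shifts rather than how far. Taking this step as the case, 48.7 kcal/mol less 1.1 kcal/mol is 47.6 kcal/mol; the calculation in the conductor-like model of toluene gives 47.2 kcal/mol, so that 0.4 kcal/mol lies between the two, inside the margin; with nothing taken off the gap would be 1.5 kcal/mol.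

How often such an estimate holds was counted on some computed cases of the class; for further cases it may hold less often.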